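Question: in the step `N#C[C:3]#[N+:2][O-:1].COC(=O)[C:7](CO)=[CH2:9]>>COC(=O)[C@@:7]1(CO)[C:3](C#N)=[N:2][O:1][CH2:9]1`, which bonds change, how high is the barrier, and how far does that barrier differ from one setting of the calculation to the next?

The ring in which the bonds change holds five reacting atoms at the saddle point: O1, N2 and C3 from the nitrile oxide, C7 and C9 from the alkene. At the saddle point, the ester carbonyl group is s-trans to the reacting C7-C9 double bond.

The nitrile oxide `N#C[C:3]#[N+:2][O-:1]` supplies three of these atoms. As drawn, C3 carries a cyano group and is joined to N2 by a triple bond; N2 bears a formal plus charge and is joined to O1, which bears a formal minus charge. C3 and O1 are the two ends of this three-atom unit, and each of them has to find a partner atom. The alkene `[CH2:9]=[C:7](CO)C(=O)OC` supplies the other two. Its C7 and C9 are joined by a double bond; C9 is a methylene end, and C7 carries the methyl ester group and a hydroxymethyl group.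

The product `COC(=O)[C@:7]1(CO)[CH2:9][O:1][N:2]=[C:3]1C#N` tells which end goes where. Its ring runs from O1 through N2, C3, C7 and C9 back to O1, so C3 is bonded to the substituted carbon C7, and O1 to the methylene end C9. Two bonds form in the same step: C3-C7 forms, and O1-C9 forms. C3-N2 drops to a double bond, the one carbon-nitrogen double bond of the product ring, and C7-C9 drops to a single bond. The formal charges on N2 and O1 are gone as drawn, and the product is neutral at every atom. The cyano group stays on C3. The ester and hydroxymethyl groups stay on C7, which now has four different neighbours and is the one stereocentre of the drawn product. The hydroxyl hydrogen takes no part in the bond changes.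

No structure was relaxed in a solvent: each number there rests on single points at the gas-phase geometries and is set against the gas phase; energies are electronic, at B3LYP-D3(BJ)/def2-SVP, the barrier counted from the complex of the two partners; 0.5 kcal/mol or less counts as about the same. The calculation gives this cycloaddition a barrier of 15.7 kcal/mol in the gas phase. In acetonitrile the conductor-like model lowers the barrier by 1.3 kcal/mol and SMD lowers it by 1.1 kcal/mol. In toluene the conductor-like model lowers the barrier by 0.7 kcal/mol and SMD raises it by 0.2 kcal/mol: the second counts as about the same as in the gas phase. Acetonitrile leaves the barrier 0.6 kcal/mol below where toluene leaves it, both in the conductor-like model. Charges are IAO charges. The labelled atoms are O1, N2 and C3 of the nitrile oxide and C7 and C9 of the alkene; at them C3-C7 and O1-C9 form, C3-N2 drops to a double bond and C7-C9 drops to a single bond. Signs aside, the labelled atoms bear 0.18 e less charge at the transition state than at the reactant end of the path. Of every 100 steps computed alike whose labelled atoms bear over 0.10 e less charge, signs aside, at the transition state, acetonitrile in the conductor-like model lowers the barrier in 30, leaves it about the same in 35 and raises it in 35: this step is one of the 30 with the lower barrier; in SMD acetonitrile lowers this step's barrier.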